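The bond that has to break in `c1coc([C@@H:7]2[CH:3]=[CH:5][S:8]2)c1>>c1coc(/[CH:7]=[CH:3]/[CH:5]=[S:8])c1` is S8-C7, and no link between separate atoms has to form. The three other ring bonds stay in place, but the drawing changes them: C5-C3 drops to a single bond, S8-C5 rises to a double bond, and C3-C7 rises to a double bond. As drawn, from left to right, this step is a four-electron ring opening of a 2H-thiete.

What sits on the reacting atoms? The four-membered ring holds one sulfur, S8, and three carbons. C7 carries a hydrogen and the furan ring, joined through the furan carbon next to its oxygen. C3 and C5 each carry one hydrogen, and S8 carries no group. In the product the small ring is gone, and an open chain runs from the furan ring through C7, C3 and C5 out to S8.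

How far apart are S8 and C7 when the system crosses the saddle point? The optimised structures have S8-C7 at 1.92 Å at the reactant end of the path, and S8-C7 at 2.46 Å at the transition state.

How much of that bond remains there? Throughout, by bond order is meant the Wiberg bond order in the IAO basis, by charge the IAO charge, at B3LYP-D3(BJ)/def2-SVP. The calculation finds S8-C7 with a bond order of 0.52 at the transition state, and S8-C7 has covered 50% of the way to its product bond order.

What has happened along the rest of the ring at this point? The structure has S8-C5 with a bond order of 1.30, C3-C7 with a bond order of 1.17 and C5-C3 with a bond order of 1.66.

Where does this saddle point lie between reactant and product? The transition state is central.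

Does the path divide into separate stages on its way there? The path runs in one stage.

Which end of the breaking bond gathers electrons? The sulfur end has S8 with a charge of 0.09 e at the reactant end of the path, and S8 with a charge of -0.10 e at the transition state. The carbon end has C7 with a charge of -0.15 e at the reactant end of the path, and C7 with a charge of -0.07 e at the transition state.

That leaves the energies, and the question of how high the climb to this structure is. Here the level is ωB97X-D/def2-TZVP//B3LYP-D3(BJ)/def2-SVP in the gas phase, the energies are given in free energy (harmonic, 1 atm) and a barrier is counted from the minimum at the reactant end of the path, unless something else is named. The ring opening has to pass an 18.3 kcal/mol barrier at ωB97X-D/def2-TZVP//B3LYP-D3(BJ)/def2-SVP in the gas phase, in free energy (harmonic, 1 atm), above the minimum at the reactant end of the path.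

Where does the step end once the open chain has formed? The calculation arrives at a -10.1 kcal/mol reaction energy at ωB97X-D/def2-TZVP//B3LYP-D3(BJ)/def2-SVP in the gas phase, in free energy (harmonic, 1 atm), between the minima at the two ends of the path.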